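Notes on a ring opening, for later use. Both paths start from a four-membered ring with one oxygen in it, `F[C@H]1C=C(C(F)(F)F)O1` on one side and `F[C@@H]1C=C(C(F)(F)F)O1` on the other; the two drawings carry the same atoms and the same connections and part only in the stereo mark at the carbon bearing fluorine. They are mirror images, and either enantiomer can take either path. Reading the atoms off the labelled form, `FC(F)(F)[C:9]1=[CH:4][C@H:5](F)[O:6]1`: C9 carries the trifluoromethyl group and is double-bonded to C4, C5 carries the fluorine and a hydrogen, and O6 links C5 and C9.

No atom joins or leaves: one molecule goes in and one comes out. On each path O6-C5 breaks. In the same step, as drawn, O6-C9 rises to a double bond, C4-C5 rises to a double bond and C9-C4 drops to a single bond. The trifluoromethyl group stands on C9 at both ends of the reaction. The two paths as drawn are `FC(F)(F)[C:9]1=[CH:4][C@H:5](F)[O:6]1>>FC(F)(F)[C:9](/[CH:4]=[CH:5]\F)=[O:6]` for the Z-alkene and `FC(F)(F)[C:9]1=[CH:4][C@@H:5](F)[O:6]1>>FC(F)(F)[C:9](/[CH:4]=[CH:5]/F)=[O:6]` for the E-alkene. In each open chain C9 is a ketone carbon, its neighbour C4 carries one hydrogen, and C5 still carries the fluorine.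

The bond lists are alike for the two paths; the name of the new alkene tells them apart. In the Z-alkene the fluorine on C5 and the carbon C9 stand on one side of C4-C5, in the E-alkene on opposite sides.

Open questions at this fork: how far has O6-C5 got at each transition state? How high is each barrier? Where does each open chain end up relative to its ring?

Now each transition state, taking the one bond that must go. The bond orders are of Wiberg's kind, in the IAO basis, at B3LYP-D3(BJ)/def2-SVP. Start with the breaking bond on one path: O6-C5 has made 49% of its change in bond order at the E-alkene transition state. Turning to the other alkene, O6-C5 has made 56% of its change in bond order at the Z-alkene transition state. And where do these saddle points stand along their paths? The transition state is central in both paths.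

Next the energies, and with them the height of each barrier. Barriers are counted from the reactant at its lowest located minimum; unless something else is named they are given in electronic energy, in the gas phase, at ωB97M-V/def2-TZVP//B3LYP-D3(BJ)/def2-SVP. In the calculation, going from the E-alkene path to the Z-alkene path raises the barrier in electronic energy above the reactant at its lowest located minimum at ωB97M-V/def2-TZVP//B3LYP-D3(BJ)/def2-SVP in the gas phase by 11.8 kcal/mol, from 20.5 kcal/mol to 32.3 kcal/mol. As the verdict for this fork, the E-alkene path is favoured over the Z-alkene path, of the paths computed.

Now the two transition states side by side. On the breaking bond, the share of its change in bond order that O6-C5 has made at the Z-alkene transition state, 56%, is larger than that at the E-alkene transition state, 49%. The open chains are the next stop: the reaction energy in electronic energy between the separate, relaxed molecules of the two sides at ωB97M-V/def2-TZVP//B3LYP-D3(BJ)/def2-SVP in the gas phase on the Z-alkene path, -20.4 kcal/mol, is higher than that on the E-alkene path, -22.8 kcal/mol. A final pair of barriers to set beside that gap: the barrier in electronic energy above the reactant at its lowest located minimum at B3LYP-D3(BJ)/def2-SVP in the gas phase on the Z-alkene path, 28.7 kcal/mol, is higher than that on the E-alkene path, 17.7 kcal/mol.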